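`C[C:1]1=[N+:5]([O-:7])CCC1.c1cc([C:2]#[CH:4])ccn1`

Two bonds have to be made, C1-C2 and O7-C4, and the drawn step shows where: `C[C:1]1=[N+:5]([O-:7])CCC1.c1cc([C:2]#[CH:4])ccn1>>C[C@:1]12CCC[N:5]1[O:7][CH:4]=[C:2]2c1ccncc1`. No bond is drawn as lost outright. C1-N5 drops to a single bond, and C2-C4 is drawn triple on the left and double on the right. Take the atoms one at a time and trust only what the drawing shows. C1 carries a methyl group and shares a five-membered ring with N5. N5 bears the formal positive charge, and O7, which stands outside that ring, bears the formal negative charge. On the other partner, C4 is the terminal carbon with its one hydrogen, and C2 holds a six-membered ring with one nitrogen in it. With C1-C2 and O7-C4 drawn in, C1, C2, C4, O7 and N5 close a new five-membered ring, and it shares C1-N5 with the old ring; C2 keeps its six-membered ring and C1 its methyl group. The drawing stops at connectivity; heights and lengths have to come from the calculation.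

As drawn, from left to right, this step is a 1,3-dipolar cycloaddition of a nitrone to an alkyne.

One convention serves the whole way: unless something else is named, barriers are counted from the complex of the two partners and given in electronic energy, in the gas phase, at B3LYP-D3(BJ)/def2-SVP. For the bonds, by bond order is meant the Wiberg bond order in the IAO basis.

How far apart do C1 and C2 stand on the way, and O7 and C4, and at what energy? 25% into the stretch of the path in which the bonds change, the electronic energy at B3LYP-D3(BJ)/def2-SVP in the gas phase stands at 12.8 kcal/mol above the complex of the two partners; C1-C2 is 2.56 Å long (bond order 0.13), O7-C4 is 2.00 Å long (0.30).

Where, then, does the transition state lie? 37% of the stretch of the path in which the bonds change lies before the transition state. Is that early or late? Early or late is judged here by the bond orders: on average the two forming bonds have come 33% of their way at the transition state (early under 40%, late over 60%), which makes it early; the place on the way, in per cent of the stretch, is a second measure.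

And how high is that transition state? The calculation gives a 14.8 kcal/mol barrier in electronic energy above the complex of the two partners at B3LYP-D3(BJ)/def2-SVP in the gas phase. Set beside it stands a 17.2 kcal/mol barrier in electronic energy above the complex of the two partners at ωB97M-V/def2-TZVP//B3LYP-D3(BJ)/def2-SVP in the gas phase. The path has a single stage.

Take C1-C2 and O7-C4 once more: what do they measure on the far side of the transition state? 49% into the stretch of the path in which the bonds change, the electronic energy at B3LYP-D3(BJ)/def2-SVP in the gas phase stands at 11.9 kcal/mol above the complex of the two partners; C1-C2 is 2.29 Å long (bond order 0.37), O7-C4 is 1.66 Å long (0.69).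

The path goes on beyond the point at 49% of that stretch: the energy there is still 49.2 kcal/mol above the minimum at the product end of the path. The calculation finds a reaction energy of -37.3 kcal/mol in electronic energy between the minima at the two ends of the path at B3LYP-D3(BJ)/def2-SVP in the gas phase.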